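In the reactant `CN(C)[C:9](=[CH2:1])[O:2][CH2:5]/[CH:8]=[CH:3]/C1CC1` the carbon C9 carries three things: the terminal methylene C1 through a double bond, a dimethylamino group, and the oxygen O2. O2 is joined to the methylene C5, which leads on to the alkene carbons C8 and C3, and C3 bears a cyclopropyl ring. The atoms C1, C9, O2, C5, C8 and C3 make a chain whose two ends are unbonded. In the product `CN(C)[C:9]([CH2:1][C@H:3](C1CC1)[CH:8]=[CH2:5])=[O:2]` the bond C1-C3 forms and the bond O2-C5 breaks. C9-O2 rises to a double bond and C5-C8 rises to a double bond. C1-C9 drops to a single bond and C8-C3 drops to a single bond. The outcome is a tertiary amide with a vinyl group and the cyclopropyl ring on the new stereocentre. At the transition state the reacting atoms form a ring of six atoms with the shape of a boat.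

The forecaster reasoned that the lone pair of the dimethylamino group should push electron density toward the attacking carbon and assist the cleavage at oxygen. It reasoned that the barrier should therefore lie below that of an unsubstituted allyl vinyl ether. The forecaster mistakenly thought that the cyclopropyl group, in fact a strong stabiliser of an adjacent cation, would give only weak support to positive character next to it. The boat shape was expected to cost extra energy against a chair, so the guessed barrier was placed above the chair's. For the reaction energy the forecaster argued that the exchange of bonds should yield a strong amide carbonyl, and it expected the product to be the stabler side.

A convention for the energies comes next: what follows is electronic energy at ωB97M-V/def2-TZVP on geometries from B3LYP-D3(BJ)/def2-SVP in the gas phase wherever nothing else is named, with each barrier counted from the reactant at its lowest located minimum. For the saddle point the calculation finds a 27.7 kcal/mol barrier in electronic energy above the reactant at its lowest located minimum at ωB97M-V/def2-TZVP//B3LYP-D3(BJ)/def2-SVP in the gas phase. On the height of this climb, the blind forecast of 28.0 kcal/mol for the barrier in electronic energy above the reactant at its lowest located minimum at ωB97M-V/def2-TZVP//B3LYP-D3(BJ)/def2-SVP in the gas phase lies 0.3 kcal/mol over the calculated value and counts as a hit. The balance between the two sides is a reaction energy in electronic energy between the separate, relaxed molecules of the two sides at ωB97M-V/def2-TZVP//B3LYP-D3(BJ)/def2-SVP in the gas phase that comes to -30.6 kcal/mol. The blind forecast of -22.0 kcal/mol for the reaction energy in electronic energy between the separate, relaxed molecules of the two sides at ωB97M-V/def2-TZVP//B3LYP-D3(BJ)/def2-SVP in the gas phase lies 8.6 kcal/mol over the calculated value.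

The same saddle point can be quoted in other kinds of energy. With the vibrational ground level included, going from electronic energy to electronic energy with zero-point energy at B3LYP-D3(BJ)/def2-SVP in the gas phase lowers the barrier, counted from the reactant at its lowest located minimum, by 1.4 kcal/mol. One kind further, going from electronic energy to enthalpy at B3LYP-D3(BJ)/def2-SVP in the gas phase lowers the barrier, counted from the reactant at its lowest located minimum, by 1.8 kcal/mol. The free energy of activation is the difference in free energy between the transition state and the reactant, the quantity that enters the rate expression of transition state theory. With all modes taken as harmonic, going from electronic energy to free energy (harmonic, 1 atm) at B3LYP-D3(BJ)/def2-SVP in the gas phase moves the barrier, counted from the reactant at its lowest located minimum, by 0.0 kcal/mol, which counts as about the same. When the low modes are treated after Grimme, going from electronic energy to free energy (low modes after Grimme, 1 atm) at B3LYP-D3(BJ)/def2-SVP in the gas phase moves the barrier, counted from the reactant at its lowest located minimum, by 0.5 kcal/mol, which counts as about the same. At the other standard state the result is a 27.2 kcal/mol barrier in free energy (low modes after Grimme, 1 M) above the reactant at its lowest located minimum at ωB97M-V/def2-TZVP//B3LYP-D3(BJ)/def2-SVP in the gas phase.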